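Notes to self on this one. Bonds to account for in `COC(=O)[C:9]1=[C:3](c2ncco2)[C@H:6]2CC[C@@H:7]1[C:2]2=[O:1]>>COC(=O)[C:9]1=[CH:7]CC[CH:6]=[C:3]1c1ncco1.[C-:2]#[O+:1]`: C6-C2 and C7-C2 break, and the drawing has no bond forming. C2 carries O1 and bridges C6 and C7 across a six-membered ring. That ring also holds C3, which bears the oxazole ring, and C9, which bears the ester group. With the bridge gone, C2 and O1 leave as carbon monoxide. In the ring, C6-C3 rises to a double bond, C9-C7 rises to a double bond, and C3-C9 drops to a single bond; outside it, C2-O1 rises to a triple bond. As drawn, from left to right, this step is a cheletropic loss of carbon monoxide from a cyclic ketone to a diene. The ring product is `COC(=O)[C:9]1=[CH:7]CC[CH:6]=[C:3]1c1ncco1`, with the oxazole ring and the ester group on the neighbouring carbons C3 and C9.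

Now the energies. The saddle point and the minima on both sides were optimised at B3LYP-D3(BJ)/def2-SVP, and each other level here is a single point on those structures. How high is the saddle point at the level of the geometries, and what does the reaction energy come to? What do the same structures give at the other two levels, and by how much do those barriers differ from the first? What follows is electronic energy at B3LYP-D3(BJ)/def2-SVP in the gas phase, with each barrier counted from the reactant at its lowest located minimum, wherever nothing else is named.

For this step the calculation gives a 34.5 kcal/mol barrier in electronic energy above the reactant at its lowest located minimum at B3LYP-D3(BJ)/def2-SVP in the gas phase. The step as a whole comes with a reaction energy of 11.4 kcal/mol in electronic energy between the separate, relaxed molecules of the two sides at B3LYP-D3(BJ)/def2-SVP in the gas phase.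

The next single point gives a 39.0 kcal/mol barrier in electronic energy above the reactant at its lowest located minimum at PBE0-D3(BJ)/def2-TZVP//B3LYP-D3(BJ)/def2-SVP in the gas phase. For the step as a whole, the entry to write down is a reaction energy of 17.7 kcal/mol in electronic energy between the separate, relaxed molecules of the two sides at PBE0-D3(BJ)/def2-TZVP//B3LYP-D3(BJ)/def2-SVP in the gas phase. The offset to keep for later: with B3LYP-D3(BJ)/def2-SVP as the reference, PBE0-D3(BJ)/def2-TZVP//B3LYP-D3(BJ)/def2-SVP gives a barrier, counted from the reactant at its lowest located minimum, that is 4.5 kcal/mol higher, in electronic energy in the gas phase.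

The last single point yields a 36.4 kcal/mol barrier in electronic energy above the reactant at its lowest located minimum at ωB97M-V/def2-TZVP//B3LYP-D3(BJ)/def2-SVP in the gas phase, and for the whole step a reaction energy of 6.5 kcal/mol in electronic energy between the separate, relaxed molecules of the two sides at ωB97M-V/def2-TZVP//B3LYP-D3(BJ)/def2-SVP in the gas phase. One more offset for these notes: with B3LYP-D3(BJ)/def2-SVP as the reference, ωB97M-V/def2-TZVP//B3LYP-D3(BJ)/def2-SVP gives a barrier, counted from the reactant at its lowest located minimum, that is 1.9 kcal/mol higher, in electronic energy in the gas phase.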